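Which bonds have to be made and which broken in `F[C:8]F.F[C:1]1=[CH:9]CCCC1>>F[C:8]1(F)[C@:1]2(F)CCCC[C@H:9]12`?

As drawn, from left to right, this step is an addition of a singlet carbene to an alkene (cyclopropanation). C8-C1 and C8-C9 are the two new bonds, and C8 is the carbon in both. No atom is drawn leaving its partner on the way to the product, and C1-C9 drops to a single bond. The left side holds two molecules. One is difluorocarbene, in which C8 carries two fluorines and no further atom. The other is a fluorinated cyclohexene, a six-membered carbon ring with one double bond. That double bond joins C1 and C9, with one fluorine on C1 and one hydrogen on C9, and a chain of four methylene groups links the two atoms around the rest of the ring. The right side holds one molecule, a bicycle in which a three-membered ring shares one edge with a six-membered ring. The shared edge is C1-C9, and C8, with its two fluorines, is the atom of the small ring outside that edge. C1 and C9 each have four bonds in the product, and the drawing gives each of them a defined configuration.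

A reaction energy is the difference between the separate, relaxed molecules of the two sides; the energies are electronic, in the gas phase; both levels are run on one set of geometries, from B3LYP-D3(BJ)/def2-SVP. At B3LYP-D3(BJ)/def2-SVP this step's reaction energy is -48.1 kcal/mol; at ωB97M-V/def2-TZVP it is -42.5 kcal/mol: the reaction energy shifts by +5.6 kcal/mol. Over 134 counted steps of this class, shifts run from +3.1 kcal/mol to +5.7 kcal/mol in eight cases of ten, with a median of +5.1 kcal/mol; this step, one of those counted, lies inside that span. For a further step in this class, the class's rule gives its reaction energy at ωB97M-V/def2-TZVP as the one at B3LYP-D3(BJ)/def2-SVP plus 5.1 kcal/mol, give or take 2.0 kcal/mol, that span's farthest reach from its median; that margin is on the change of level alone. Worked on this step, -48.1 kcal/mol plus 5.1 kcal/mol makes -43.0 kcal/mol; at ωB97M-V/def2-TZVP the calculation gives -42.5 kcal/mol; the difference, 0.5 kcal/mol, is inside the margin.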